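`COC(=O)[c:5]1nc[cH:6][n:9][n:4]1.C1CC1[C:7]#[CH:8]`

A methyl ester group sits on C5 of `COC(=O)[c:5]1nc[cH:6][n:9][n:4]1`, whose other neighbours are N4 and an unlabelled ring nitrogen. C6 of the same molecule carries a hydrogen and stands between N9 and an unlabelled ring carbon. In `C1CC1[C:7]#[CH:8]`, a cyclopropyl ring sits on C7 and a hydrogen on C8.

What is the whole step as drawn? It is `COC(=O)[c:5]1nc[cH:6][n:9][n:4]1.C1CC1[C:7]#[CH:8]>>COC(=O)[c:5]1nc[cH:6][cH:8][c:7]1C1CC1.[N:9]#[N:4]`. The step drawn here, read from left to right, is a Diels-Alder reaction of a triazine or pyridazine with an alkyne in which dinitrogen leaves in the same kinetic step. From the saddle point the path followed at this level leads down to the aromatic ring and dinitrogen and passes the bicyclic adduct's geometry without stopping at a minimum.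

What are the molecules on each side? The ring of the first reactant has six atoms, three of them nitrogen. The second reactant is a terminal alkyne, with a triple bond between C7 and C8. On the product side stand `COC(=O)c1ncccc1C1CC1`, a pyridine, and `N#N`, dinitrogen. The pyridine ring has six atoms, one of them nitrogen.

Which bonds are new on the product side? C5-C7 forms, joining the carbon that bears the ester group to the carbon that bears the cyclopropyl ring. C6-C8 forms, joining two carbons that each bear a hydrogen. The triple bond C7-C8 of the alkyne is a ring bond of the pyridine.

Which bonds are gone? C5-N4 breaks, and N9-C6 breaks. N4-N9, a ring bond in the first reactant, is the triple bond of dinitrogen on the product side.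

By reaction energy is meant the difference between the separate, relaxed molecules of the two sides; the geometries come from B3LYP-D3(BJ)/def2-SVP and stay the same at both levels; all energies are electronic energies in the gas phase. This step's reaction energy reads -96.9 kcal/mol at B3LYP/def2-SVP and -101.4 kcal/mol at B3LYP-D3(BJ)/def2-SVP; that is a shift of -4.5 kcal/mol. Over 156 counted steps of this class, the median shift is -3.9 kcal/mol, with eight of ten between -5.6 kcal/mol and -2.8 kcal/mol; among those counted, this step lies inside that span. For a further step in this class, take 3.9 kcal/mol off its reaction energy at B3LYP/def2-SVP to estimate the one at B3LYP-D3(BJ)/def2-SVP, give or take 1.7 kcal/mol, that span's farthest reach from its median; what the margin covers is the shift's spread among the counted steps, not the error of either level. On this step: -96.9 kcal/mol less 3.9 kcal/mol gives -100.8 kcal/mol, where B3LYP-D3(BJ)/def2-SVP gives -101.4 kcal/mol; 0.6 kcal/mol apart, inside the margin.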